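Bonds to make and break, labels as in `O=[c:2]1[o:9][n:4][c:7]([CH2:3]c2ccc(-c3ccco3)cc2)[o:8]1>>O=[C:2]=[O:9].c1coc(-c2ccc([CH2:3][N:4]=[C:7]=[O:8])cc2)c1`. As drawn, from left to right, this step is a loss of carbon dioxide from a dioxazolone to an isocyanate (the Lossen type). The left side is one molecule, `O=[c:2]1[o:9][n:4][c:7]([CH2:3]c2ccc(-c3ccco3)cc2)[o:8]1`: a five-membered ring of two carbons, two oxygens and one nitrogen, with a side chain on one ring carbon. The right side is two molecules, carbon dioxide `O=[C:2]=[O:9]` and the isocyanate `[O:8]=[C:7]=[N:4][CH2:3]c1ccc(-c2ccco2)cc1`. One bond is new on the product side: C3-N4 forms, joining the methylene carbon C3 to the nitrogen. Three bonds are gone. C3-C7 breaks, and that takes the methylene carbon off ring carbon C7. N4-O9 breaks, which cuts the ring's nitrogen-oxygen link. C2-O8 breaks, which parts the carbonyl carbon C2 from ring oxygen O8. O9-C2 rises to a double bond, and C7-O8 rises to a double bond. C2, O9 and the unlabelled carbonyl oxygen on C2 make up the carbon dioxide; N4, C7 and O8 make up the isocyanate unit, with C3 on its nitrogen end. C3 carries two hydrogens and a benzene ring. Para to C3, that ring bears a furan ring, attached through the furan carbon next to the furan oxygen. N4 bears no hydrogen on either side, and neither side shows a formal charge. The level is B3LYP-D3(BJ)/def2-SVP in the gas phase, for geometries and harmonic frequencies too; for both reaction energies the reactant side's energy is taken off the product side's: a difference between the separate, relaxed molecules of the two sides; in this class one molecule becomes two; each species counts as an ideal gas at 1 atm, 298.15 K. The electronic reaction energy of this step, -38.4 kcal/mol, becomes -54.1 kcal/mol in free energy: the correction amounts to -15.7 kcal/mol. By itself the entropy term is -14.6 kcal/mol: each of the two products has translation and rotation of its own, where the one reactant had a single share; beside the entropy term stands -1.1 kcal/mol of zero-point energy and thermal enthalpy. Across all classes, over 8,144 computed steps in which one molecule becomes two (none larger than 24 non-hydrogen atoms), the corrections have their median at -15.1 kcal/mol; -17.1 kcal/mol to -13.3 kcal/mol holds four in five; a step of an unknown class can go by this: take 15.1 kcal/mol off its electronic reaction energy, give or take 2.0 kcal/mol. That margin comes from the steps counted, most of which lose a small molecule, and does not hold for every class: many steps that split a molecule take off about 18 kcal/mol. In this one class 256 steps are counted: median correction -14.1 kcal/mol, four fifths of them between -14.6 kcal/mol and -13.7 kcal/mol; this step lies under that range. For a further step of the class: take 14.1 kcal/mol off its electronic reaction energy to obtain the one in free energy; margin 0.5 kcal/mol, that range's farthest reach from its median; both margins are on the correction between the two kinds of energy, neither on the level's own error. For this step the count of molecules alone leads to -53.5 kcal/mol, the calculation to -54.1 kcal/mol: a gap of 0.6 kcal/mol, inside the count's margin of 2.0 kcal/mol. With the class's median instead, -38.4 kcal/mol less 14.1 kcal/mol makes -52.5 kcal/mol, 1.6 kcal/mol away from the computed -54.1 kcal/mol, outside the class's margin of 0.5 kcal/mol; on this step the rule by the count of molecules is the closer of the two.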